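Look at what has to be made and broken in `CC(C)(C)[CH:2]=[N+:8]=[N-:4].C[C:1]#[C:9]Br>>CC(C)(C)[C@@H:2]1[N:8]=[N:4][C:9](Br)=[C:1]1C`: C2-C1 and N4-C9 are the two new bonds, and no bond breaks outright. What happens to the bonds already there? C2-N8 drops to a single bond, and C1-C9 drops from a triple to a double bond. N8-N4 is drawn as a double bond on both sides of the arrow, so the drawing alone tells you nothing about it.

Now take the two reactants one at a time. On the left stands `CC(C)(C)[CH:2]=[N+:8]=[N-:4]`, a diazo compound: C2 carries a tert-butyl group and one hydrogen, N8 is the central nitrogen with the formal plus charge, and N4 is the terminal nitrogen with the formal minus charge. Beside it stands `C[C:1]#[C:9]Br`, an alkyne with two different ends: C1 carries a methyl group and C9 carries a bromine. Which end meets which? Read the labels: the carbon C2 joins C1, the methyl-bearing carbon, and the terminal nitrogen N4 joins C9, the bromine-bearing carbon.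

What do you get with both new bonds in place? You get `C[C:1]1=[C:9](Br)[N:4]=[N:8][C@H:2]1C(C)(C)C`, a neutral molecule with a five-membered ring. Walk round that ring: C2, N8, N4, C9, C1 and back to C2. N8 and N4 now carry no formal charge, C9 and C1 are joined by a double bond, and C2 is a stereocentre bearing the tert-butyl group and the hydrogen.

C2-C1 and N4-C9 form in the same step, and at its saddle point the reacting atoms form a ring of five atoms. How high is that saddle point?

Each number in a solvent rests on single points at the gas-phase geometries, in electronic energy at B3LYP-D3(BJ)/def2-SVP, and is set against the gas phase; the barrier is counted from the complex of the two partners; up to 0.5 kcal/mol counts as about the same. The calculation finds a barrier of 18.3 kcal/mol in the gas phase. The conductor-like model lowers the barrier by 0.1 kcal/mol in acetonitrile and leaves it unchanged to the tenth of a kcal/mol in toluene: both count as about the same as in the gas phase. SMD lowers the barrier by 0.5 kcal/mol in acetonitrile and lowers it by 0.3 kcal/mol in toluene: both count as about the same as in the gas phase. For each solvent the two continuum models, the conductor-like one and SMD, give barriers within 0.5 kcal/mol of each other. The charges are IAO charges. The labelled atoms are C2, N8 and N4 of the diazo unit and C1 and C9 of the alkyne; at them C2-C1 and N4-C9 form, C2-N8 drops to a single bond and C1-C9 drops to a double bond. At the transition state the labelled atoms bear 0.19 e less charge, signs aside, than at the reactant end of the path. Take 100 steps computed alike whose labelled atoms bear over 0.10 e less charge, signs aside, at the transition state: acetonitrile in the conductor-like model lowers the barrier in 31 of them, leaves it about the same in 36 and raises it in 33; this step is among the 36 with about the same barrier; in SMD acetonitrile leaves this step's barrier about the same.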